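How much does the barrier of this step depend on the kind of calculation, and what do I allow for on a next step of its class?

Good question; start with what the drawing shows, `C[C@@:8]1(c2ccc([N+](=O)[O-])cc2)[CH:2]=[CH:1][O:3]1>>C/[C:8](c1ccc([N+](=O)[O-])cc1)=[CH:2]/[CH:1]=[O:3]`: C8 carries a methyl group and a benzene ring with a nitro group para to C8, and C2 and C1 each carry one hydrogen. As drawn, from left to right, this step is a four-electron ring opening of a 2H-oxete.

Now take the reactant slowly. Its ring has four members: one oxygen and three carbons. Going round it, C8 is bonded to C2, C2 is joined to C1 by the double bond of the ring, C1 is bonded to O3, and O3 closes the circuit at C8. So C8 is the saturated corner of the ring, and its four substituents are O3, C2, the methyl group and the aryl ring. It is a stereocentre as drawn. O3 is the one heteroatom in the ring, an ether oxygen between C1 and C8.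

Four bonds change in this step. O3-C8 breaks, and that opens the ring. O3-C1 rises to a double bond, C2-C8 rises to a double bond, and C1-C2 drops to a single bond. The product is an open-chain unsaturated aldehyde: C1 is now a carbonyl carbon bearing O3 and its hydrogen, and C8 is an alkene carbon bearing the methyl group and the aryl ring. The stereocentre at C8 is lost, and the new C2-C8 double bond is drawn with the methyl group trans to C1.

Geometries from B3LYP-D3(BJ)/def2-SVP; on them electronic energies in the gas phase, barriers from the reactant at its lowest located minimum. -0.8 kcal/mol: by so much this step's barrier moves from B3LYP/def2-SVP, 23.2 kcal/mol, to B3LYP-D3(BJ)/def2-SVP, 22.4 kcal/mol. The class's own record, 206 steps computed alike: a median move of -0.5 kcal/mol, eight of ten from -0.9 kcal/mol to 0.0 kcal/mol: this step lies inside that span. Between B3LYP/def2-SVP and B3LYP-D3(BJ)/def2-SVP the class's median move is small, -0.5 kcal/mol: on a next step of this class computed alike it is the allowance that counts: 0.5 kcal/mol around the barrier at B3LYP/def2-SVP with the median added, as in eight of ten or more of these steps. On this step itself 23.2 kcal/mol with the median added gives 22.7 kcal/mol, 0.3 kcal/mol from the 22.4 kcal/mol at B3LYP-D3(BJ)/def2-SVP: within that allowance.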